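`CS(=O)(=O)[N:9]=[N+:4]=[N-:5].CO[C:8](C)=[CH2:3]`

Good morning, everyone. Start with the ring of five reacting atoms at the saddle point, N9, N4, N5, C8 and C3, and keep them in view as you read the reaction: `CS(=O)(=O)[N:9]=[N+:4]=[N-:5].CO[C:8](C)=[CH2:3]>>CO[C@:8]1(C)[N:5]=[N:4][N:9](S(C)(=O)=O)[CH2:3]1`.

What do you see on the left? You see an azide chain, N9, N4 and N5 in a row, with a sulfonyl group on N9. Beside it stands an alkene whose C8 carries a methoxy group and a methyl group, while C3 is a methylene end. What must change to reach the right side? Two bonds form, N9-C3 and N5-C8. Of the drawn double bonds, N9-N4 drops to a single bond and C3-C8 drops to a single bond. The product carries a ring of five atoms, with a double bond between N4 and N5. The step drawn here, read from left to right, is a 1,3-dipolar cycloaddition of an azide to an alkene.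

Where does the geometry come from? The saddle point and the minima on both sides were optimised at B3LYP-D3(BJ)/def2-SVP, and each other level you meet today is a single point on those geometries. Two questions are open. What does a change of level do to the barrier, and how high does the barrier stand at each level?

Keep one convention in mind: what follows is electronic energy at B3LYP-D3(BJ)/def2-SVP in the gas phase, with each barrier counted from the separated molecules, wherever nothing else is named. Take the level that changes the basis set alone: in electronic energy in the gas phase, the change from B3LYP-D3(BJ)/def2-SVP to B3LYP-D3(BJ)/def2-TZVP//B3LYP-D3(BJ)/def2-SVP raises the barrier, counted from the separated molecules, by 5.5 kcal/mol. Now keep that basis set and change the functional: in electronic energy in the gas phase, the change from B3LYP-D3(BJ)/def2-SVP to PBE0-D3(BJ)/def2-TZVP//B3LYP-D3(BJ)/def2-SVP raises the barrier, counted from the separated molecules, by 5.6 kcal/mol. Then comes a level that changes functional and basis set both: in electronic energy in the gas phase, the change from B3LYP-D3(BJ)/def2-SVP to M06-2X/6-311+G(d,p)//B3LYP-D3(BJ)/def2-SVP raises the barrier, counted from the separated molecules, by 5.9 kcal/mol.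

And the barriers themselves? The level of the geometry has a barrier of 15.2 kcal/mol at B3LYP-D3(BJ)/def2-SVP in the gas phase, in electronic energy, above the separated molecules. In the same order, the calculation gives a barrier of 20.7 kcal/mol at B3LYP-D3(BJ)/def2-TZVP//B3LYP-D3(BJ)/def2-SVP in the gas phase, in electronic energy, above the separated molecules. The next level has a barrier of 20.8 kcal/mol at PBE0-D3(BJ)/def2-TZVP//B3LYP-D3(BJ)/def2-SVP in the gas phase, in electronic energy, above the separated molecules. For the third single point you read a barrier of 21.1 kcal/mol at M06-2X/6-311+G(d,p)//B3LYP-D3(BJ)/def2-SVP in the gas phase, in electronic energy, above the separated molecules.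

What about the two ends of the path? Go through the levels once again, and begin with the level of the geometry, which has a reaction energy of -25.3 kcal/mol at B3LYP-D3(BJ)/def2-SVP in the gas phase, in electronic energy, between the separate, relaxed molecules of the two sides. The first single point comes to a reaction energy of -17.5 kcal/mol at B3LYP-D3(BJ)/def2-TZVP//B3LYP-D3(BJ)/def2-SVP in the gas phase, in electronic energy, between the separate, relaxed molecules of the two sides. Next you find a reaction energy of -25.8 kcal/mol at PBE0-D3(BJ)/def2-TZVP//B3LYP-D3(BJ)/def2-SVP in the gas phase, in electronic energy, between the separate, relaxed molecules of the two sides. The end of the line stands at a reaction energy of -29.8 kcal/mol at M06-2X/6-311+G(d,p)//B3LYP-D3(BJ)/def2-SVP in the gas phase, in electronic energy, between the separate, relaxed molecules of the two sides.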